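`C[CH:3]=[C:8]=O.BrC=[C:7]=[O:1]`

The bonds C3-C7, C8-O1, C3-C8 and C7-O1 are the ones to watch in `C[CH:3]=[C:8]=O.BrC=[C:7]=[O:1]>>C[C@H:3]1[C:8](=O)[O:1]/[C:7]1=C/Br`. As drawn, from left to right, this step is a [2+2] cycloaddition of two ketenes to a 4-alkylidene beta-lactone (the diketene type). What have you got on the left? You have two ketenes, each a chain of carbon, carbon and oxygen joined by two double bonds. The one written first is methylketene. Its end carbon, C3, bears a methyl group and a hydrogen, and it is double-bonded to the central carbon C8, which carries an unlabelled oxygen. The other is bromoketene. Its central carbon is C7, its oxygen is O1, and its unlabelled end carbon bears a bromine and a hydrogen.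

Which bonds have to be made? You need two, and both run between the molecules. C3-C7 forms, joining the end carbon of methylketene to the central carbon of bromoketene. C8-O1 forms, joining the central carbon of methylketene to the oxygen of bromoketene. And what has to be broken? Outright, nothing: no atom loses a neighbour. Instead, C3-C8 drops to a single bond, and C7-O1 drops to a single bond.

What is new in the product? It has a four-membered ring of C3, C8, O1 and C7. C3 now bears the methyl group and a hydrogen, C8 is a carbonyl carbon holding its unlabelled oxygen, O1 is the ring oxygen, and C7 carries a double bond out of the ring to the carbon with the bromine.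

Gas phase, electronic energies, barriers from the separated molecules; the geometries come from B3LYP-D3(BJ)/def2-SVP. 14.9 kcal/mol at B3LYP-D3(BJ)/def2-SVP, 16.5 kcal/mol at B3LYP-D3(BJ)/def2-TZVP: this step's barrier moves by +1.6 kcal/mol between the two. The class's own record, 266 steps computed alike: a median move of +2.5 kcal/mol, eight of ten from +1.2 kcal/mol to +3.4 kcal/mol: this step lies inside that span. In eight of ten or more of these steps the class's median, added to the barrier at B3LYP-D3(BJ)/def2-SVP, gave the barrier at B3LYP-D3(BJ)/def2-TZVP to within 1.3 kcal/mol: on a next step of the class computed alike allow for that much. For this step too the sum came within the allowance: 17.4 kcal/mol, 0.9 kcal/mol from its barrier at B3LYP-D3(BJ)/def2-TZVP.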